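A student asks: what does a methylthio group on the end of the diene do to its ring closure with this aldehyde?

Begin with what is drawn. The reaction is `CS/[CH:8]=[CH:3]/[CH:2]=[CH2:7].c1coc(C[CH:5]=[O:4])c1>>CS[C@H:8]1[CH:3]=[CH:2][CH2:7][C@H:5](Cc2ccco2)[O:4]1`. In the diene `[CH2:7]=[CH:2]/[CH:3]=[CH:8]/SC`, C7 is a methylene end, C2 and C3 form the middle, and C8 carries the sulfur of the methylthio group. In the aldehyde `[O:4]=[CH:5]Cc1ccco1`, C5 is double-bonded to O4 and carries the furylmethyl group. Two bonds form, C7-C5 and C8-O4, and a six-membered ring closes. In the product, C2-C3 is a double bond, while C7-C2, C3-C8 and C5-O4 are single bonds. The comparison partner is butadiene, `[CH2:7]=[CH:2][CH:3]=[CH2:8]`, which has hydrogen on C8 and meets the same aldehyde. So the one change sits directly on an atom that gains a bond.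

What might one expect from these structures? The forecaster pictured C5 as the electron-poor site that would take electron density from the diene. It reasoned that a sulfur lone pair on C8 should raise the diene's occupied orbital and concentrate density on C7. It argued that sulfur would stabilise positive charge developing on C8. It expected the methylthio member to have the lower barrier and guessed a size for the gap.

Unless the sentence names something else, read every energy as electronic energy at ωB97M-V/def2-TZVP on geometries from B3LYP-D3(BJ)/def2-SVP in the gas phase and every barrier as measured from the separated molecules. The blind forecast that the methylthio member would have the lower barrier holds: the barrier in electronic energy above the separated molecules at ωB97M-V/def2-TZVP//B3LYP-D3(BJ)/def2-SVP in the gas phase for the hydrogen member, 24.7 kcal/mol, is higher than that for the methylthio member, 18.4 kcal/mol. As for the size of the gap, the blind forecast of 4.0 kcal/mol for the gap by which the methylthio member would lie below the other, both barriers taken in electronic energy above the separated molecules at ωB97M-V/def2-TZVP//B3LYP-D3(BJ)/def2-SVP in the gas phase, came out 2.3 kcal/mol too small. The barrier in electronic energy above the separated molecules at ωB97M-V/def2-TZVP//B3LYP-D3(BJ)/def2-SVP in the gas phase of the methylthio member lies 6.3 kcal/mol below that of the hydrogen member.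

Now look inside the two transition states, both exo, with the reacting atoms in a ring of six. Bond orders are Wiberg bond orders in the IAO basis, at B3LYP-D3(BJ)/def2-SVP. The methylthio group stands on C8. The bond to ask about now is C8-O4, which joins that carbon to the aldehyde oxygen. Here, the share of its change in bond order that C8-O4 has made at the transition state of the hydrogen member, 36%, is larger than that at the transition state of the methylthio member, 27%. Then go to the far end of the diene, to C7-C5, where the share of its change in bond order that C7-C5 has made at the transition state of the methylthio member, 54%, is larger than that at the transition state of the hydrogen member, 47%. Within the sulfur compound's own saddle point, at the transition state of the methylthio member, C8-O4 is less advanced than C7-C5. For the pair of forming bonds, the mean share of their change in bond order that the two forming bonds have made at the transition state of the hydrogen member, 41%, and that at the transition state of the methylthio member, 40%, are about the same.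

How evenly do the two bonds change? The synchronicity at the transition state of the methylthio member, 0.67, is smaller than that at the transition state of the hydrogen member, 0.86. And where on the path do the saddle points stand? The transition state is central in both members.

Where does the step end? The reaction energy in electronic energy between the separate, relaxed molecules of the two sides at ωB97M-V/def2-TZVP//B3LYP-D3(BJ)/def2-SVP in the gas phase for the methylthio member, -32.7 kcal/mol, is lower than that for the hydrogen member, -29.4 kcal/mol. Finally, the barrier in electronic energy above the separated molecules at B3LYP-D3(BJ)/def2-SVP in the gas phase for the hydrogen member, 19.4 kcal/mol, is higher than that for the methylthio member, 12.4 kcal/mol.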